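`[N-:1]=[N+:6]=[O:9].C/[CH:8]=[CH:7]/OC(F)(F)F`

Read off the drawings first: in both alkenes C8 carries a methyl group, and C7 carries the group that varies. Trifluoromethoxy member: `[N-:1]=[N+:6]=[O:9].C/[CH:8]=[CH:7]/OC(F)(F)F>>C[C@@H:8]1[O:9][N:6]=[N:1][C@H:7]1OC(F)(F)F`. Cyanomethyl member: `[N-:1]=[N+:6]=[O:9].C/[CH:8]=[CH:7]/CC#N>>C[C@@H:8]1[O:9][N:6]=[N:1][C@H:7]1CC#N`. In the trifluoromethoxy member C7 bears an oxygen directly, and that oxygen bears the trifluoromethyl group. In the cyanomethyl member C7 bears a methylene, and the methylene bears the cyano group. Either way the change sits on an atom that gains a bond: N1-C7 forms at that carbon, and O9-C8 forms at its neighbour. C8-C7 drops to a single bond, and O9-N6 drops to a single bond as well. The drawn product is a ring of five atoms: O9, N6, N1, C7 and C8. Both products keep the methyl group on C8 and the varied group on C7.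

From the structures alone, the forecaster reasoned that the barrier would depend mainly on how readily the alkene could donate electron density to the dipole. It reasoned that the cyano group would act only by induction across the saturated carbon. It argued that the oxygen on C7 would still pass some lone-pair density into the double bond. It took that donation to help the new bond from the terminal nitrogen to C7, but this mistakes the polarity: such donation makes C8, not C7, the nucleophilic carbon. The forecaster concluded that the trifluoromethoxy member would have the lower barrier, and it also guessed the size of the gap.

The setting, unless another is named: electronic energy, ωB97M-V/def2-TZVP//B3LYP-D3(BJ)/def2-SVP, the gas phase, with a barrier measured from the separated molecules. The blind forecast that the trifluoromethoxy member would have the lower barrier does not hold: the barrier in electronic energy above the separated molecules at ωB97M-V/def2-TZVP//B3LYP-D3(BJ)/def2-SVP in the gas phase for the cyanomethyl member, 29.3 kcal/mol, is lower than that for the trifluoromethoxy member, 33.0 kcal/mol. On the size of the gap, the blind forecast of 2.0 kcal/mol for the gap by which the trifluoromethoxy member would lie below the other, both barriers taken in electronic energy above the separated molecules at ωB97M-V/def2-TZVP//B3LYP-D3(BJ)/def2-SVP in the gas phase, came out 5.7 kcal/mol too large. Member to member, the barrier in electronic energy above the separated molecules at ωB97M-V/def2-TZVP//B3LYP-D3(BJ)/def2-SVP in the gas phase of the trifluoromethoxy member lies 3.7 kcal/mol above that of the cyanomethyl member.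

Now the transition states. Bond orders are Wiberg bond orders in the IAO basis, at B3LYP-D3(BJ)/def2-SVP. The bonds to look at are N1-C7, on the atom bearing the varied group, then O9-C8, on its neighbour. Set side by side, the two members are about the same in the O9-C8 distance, the N1-C7 distance, the share of its change in bond order that O9-C8 has made and the share of its change in bond order that N1-C7 has made, all at the transition state. For the position along the path, the transition state is central in both members.

Where the step ends: the reaction energy in electronic energy between the separate, relaxed molecules of the two sides at ωB97M-V/def2-TZVP//B3LYP-D3(BJ)/def2-SVP in the gas phase for the cyanomethyl member, -12.6 kcal/mol, and that for the trifluoromethoxy member, -11.8 kcal/mol, are about the same. One last look at the barriers, with the energies from the geometry's own method: the barrier in electronic energy above the separated molecules at B3LYP-D3(BJ)/def2-SVP in the gas phase for the cyanomethyl member, 23.8 kcal/mol, is lower than that for the trifluoromethoxy member, 27.6 kcal/mol.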